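The ring of the reacting atoms at the saddle point has five atoms, and I want them named. I write the step down: `CC[N+:7](=[CH2:2])[O-:1].C[N:9]=[CH2:5]>>CC[N:7]1[CH2:2][N:9](C)[CH2:5][O:1]1`. As drawn, from left to right, this step is a 1,3-dipolar cycloaddition of a nitrone to an imine. In the nitrone `CC[N+:7](=[CH2:2])[O-:1]`, N7 carries the ethyl group and the formal plus charge. O1 carries the formal minus charge. C2 is a methylene end, double-bonded to N7. In the imine `C[N:9]=[CH2:5]`, N9 carries the methyl group. C5 is a methylene end, double-bonded to N9. Now I can name the ring at the saddle point: O1, N7, C2, N9, C5. Two bonds form, C2-N9 and O1-C5. C2-N7 drops to a single bond. N9-C5 drops to a single bond. The product `CC[N:7]1[CH2:2][N:9](C)[CH2:5][O:1]1` is a neutral ring of five atoms. In it, N7 is bonded to both O1 and C2, and N9 is bonded to both C2 and C5. The ethyl group stays on N7 and the methyl group stays on N9. The transition state is endo.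

Next I fix the structures. The saddle point and the minima on both sides were optimised at B3LYP-D3(BJ)/def2-SVP in the gas phase. Every other level here is a single point on those structures. What is open? How high is the barrier at each level? What is the reaction energy at each level? How far does each barrier stand from the one at the geometry's own level? I need the convention before any energy. Energies are given in electronic energy at B3LYP-D3(BJ)/def2-SVP in the gas phase, unless something else is named, and a barrier is counted from the separated molecules.

I start with the geometry's own level. The calculation gives a barrier in electronic energy above the separated molecules at B3LYP-D3(BJ)/def2-SVP in the gas phase that comes to 5.7 kcal/mol. The next level keeps its functional name and carries another basis set. That single point gives a barrier in electronic energy above the separated molecules at B3LYP-D3(BJ)/6-31G(d)//B3LYP-D3(BJ)/def2-SVP in the gas phase that comes to 5.9 kcal/mol. Now I turn to another functional, with a basis set of its own. Here I find a barrier in electronic energy above the separated molecules at ωB97X-D/6-311+G(d,p)//B3LYP-D3(BJ)/def2-SVP in the gas phase that comes to 10.0 kcal/mol. One more functional remains, again with its own basis set. This single point brings a barrier in electronic energy above the separated molecules at ωB97M-V/def2-TZVP//B3LYP-D3(BJ)/def2-SVP in the gas phase that comes to 9.9 kcal/mol.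

Now the product side, in the same order of levels. I begin with a reaction energy of -23.0 kcal/mol in electronic energy between the separate, relaxed molecules of the two sides at B3LYP-D3(BJ)/def2-SVP in the gas phase. Then comes a reaction energy of -24.0 kcal/mol in electronic energy between the separate, relaxed molecules of the two sides at B3LYP-D3(BJ)/6-31G(d)//B3LYP-D3(BJ)/def2-SVP in the gas phase. The third entry is a reaction energy of -24.4 kcal/mol in electronic energy between the separate, relaxed molecules of the two sides at ωB97X-D/6-311+G(d,p)//B3LYP-D3(BJ)/def2-SVP in the gas phase. I close this list with a reaction energy of -26.7 kcal/mol in electronic energy between the separate, relaxed molecules of the two sides at ωB97M-V/def2-TZVP//B3LYP-D3(BJ)/def2-SVP in the gas phase.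

Now I set each barrier against the geometry's own level, one level at a time. I take the second basis set again. Going from B3LYP-D3(BJ)/def2-SVP to B3LYP-D3(BJ)/6-31G(d)//B3LYP-D3(BJ)/def2-SVP, in electronic energy in the gas phase, moves the barrier, counted from the separated molecules, by 0.2 kcal/mol, which counts as about the same. Next comes the third level. Going from B3LYP-D3(BJ)/def2-SVP to ωB97X-D/6-311+G(d,p)//B3LYP-D3(BJ)/def2-SVP, in electronic energy in the gas phase, raises the barrier, counted from the separated molecules, by 4.3 kcal/mol. One level is left. Going from B3LYP-D3(BJ)/def2-SVP to ωB97M-V/def2-TZVP//B3LYP-D3(BJ)/def2-SVP, in electronic energy in the gas phase, raises the barrier, counted from the separated molecules, by 4.2 kcal/mol.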